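At the top of this path, how far have the two new bonds of the ring come? Start from the drawing: `Brc1ccc([C:2]#[N+:1][CH2-:3])cc1.C[C:4](C(F)(F)F)=[O:8]>>C[C@@:4]1(C(F)(F)F)[C:2](c2ccc(Br)cc2)=[N:1][CH2:3][O:8]1`. The step drawn here, read from left to right, is a 1,3-dipolar cycloaddition of a nitrile ylide to a carbonyl group. Partner A is `[CH2-:3][N+:1]#[C:2]c1ccc(Br)cc1`, which bears N1, C2 and C3, and partner B is `C[C:4](=[O:8])C(F)(F)F`, which bears C4 and O8.

Look at partner A. Its chain runs C2, N1, C3, with a formal positive charge on N1 and a formal negative charge on C3, and C2 carries a bromophenyl ring. Now partner B: C4 bears a methyl group and a trifluoromethyl group, and it is double-bonded to O8. Which atoms have to meet? The labels tell you: C2-C4 forms, and C3-O8 forms. Then C4-O8 drops to a single bond, and N1-C2 drops from a triple to a double bond. The product is a five-membered ring that holds one oxygen and one nitrogen.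

That leaves you with some open questions. Which partner gives electrons? What does it cost to bend each one into shape? How high is the pass, and where does the path end?

Go to the saddle point. The optimised structure has 2.18 Å for C2-C4 and 2.37 Å for C3-O8 at the transition state. For comparison, the product end of the path has a C2-C4 distance of 1.55 Å at the product end of the path and a C3-O8 distance of 1.42 Å. To measure progress, you need a convention: charges are IAO charges and bond orders are Wiberg bond orders in the IAO basis, at B3LYP-D3(BJ)/def2-SVP. Which of the two new bonds has come further? C2-C4 stands at 29% of its change in bond order at the transition state, and C3-O8 stands at 14% of its change in bond order. Put as plain bond orders, the bond order of C3-O8 at the transition state, 0.16, is smaller than that of C2-C4, 0.34. In the same structure you find a C4-O8 bond order of 1.59 at the transition state and a C3-N1 bond order of 1.61. The calculation also reports a synchronicity of 0.66 at the transition state. Where on the path does this structure lie? This is an early transition state, and the path has a single stage.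

Now, who gives electrons? Partner A has given up 0.30 e of charge at the transition state, and partner B has taken up 0.30 e of charge at the transition state. Atom by atom, you see -0.22 e on C3 at the reactant end of the path beside -0.11 e on C3 at the transition state. At the other end of the new C3-O8 bond, you see -0.40 e on O8 at the reactant end of the path beside -0.48 e on O8 at the transition state.

Before we turn to energies, here is the convention: the level is ωB97M-V/def2-TZVP//B3LYP-D3(BJ)/def2-SVP in the gas phase, the energies are given in electronic energy and a barrier is counted from the complex of the two partners, unless something else is named. What does the bending cost? The electronic distortion energy of partner A at B3LYP-D3(BJ)/def2-SVP in the gas phase, 9.0 kcal/mol, is smaller than that of partner B, 10.3 kcal/mol. Against that bill stands an electronic interaction energy of -27.1 kcal/mol between the two distorted partners at the transition state at B3LYP-D3(BJ)/def2-SVP in the gas phase.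

So how high is the pass? The calculation arrives at a 2.1 kcal/mol barrier above the complex of the two partners, in electronic energy at ωB97M-V/def2-TZVP//B3LYP-D3(BJ)/def2-SVP in the gas phase. And where does the step end? It closes with a reaction energy of -57.0 kcal/mol between the minima at the two ends of the path, in electronic energy at ωB97M-V/def2-TZVP//B3LYP-D3(BJ)/def2-SVP in the gas phase.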